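`c1coc([C:7]([O:2][CH2:8][CH:4]=[CH2:3])=[CH2:1])c1`

Two bonds carry this step: C1-C3 forms and O2-C8 breaks. Read from the drawn reactant `c1coc([C:7]([O:2][CH2:8][CH:4]=[CH2:3])=[CH2:1])c1`, C7 bears the furyl ring, the methylene C1 and the oxygen O2, and O2 is tied through C8 to the vinyl pair C4 and C3. In the product `c1coc([C:7](=[O:2])[CH2:1][CH2:3][CH:4]=[CH2:8])c1`, C7-O2 rises to a double bond and C8-C4 rises to a double bond, while C1-C7 drops to a single bond and C4-C3 drops to a single bond. At the saddle point the reacting atoms form a ring of six atoms, in the boat shape.

How high is the climb? A sceptic asks at once: counted in what, and from where? The convention comes before any number: unless something else is named, an energy here is an electronic energy at ωB97M-V/def2-TZVP on geometries from B3LYP-D3(BJ)/def2-SVP in the gas phase, and a barrier is counted from the reactant at its lowest located minimum. On these terms the calculation finds a barrier of 33.6 kcal/mol in electronic energy above the reactant at its lowest located minimum at ωB97M-V/def2-TZVP//B3LYP-D3(BJ)/def2-SVP in the gas phase.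

What does the zero-point energy do to it? As the frequencies have it, going from electronic energy to electronic energy with zero-point energy at B3LYP-D3(BJ)/def2-SVP in the gas phase lowers the barrier, counted from the reactant at its lowest located minimum, by 1.2 kcal/mol. And the enthalpy? Here going from electronic energy to enthalpy at B3LYP-D3(BJ)/def2-SVP in the gas phase lowers the barrier, counted from the reactant at its lowest located minimum, by 1.6 kcal/mol. What remains once the free energy is taken? The harmonic treatment yields a barrier of 33.4 kcal/mol in free energy (harmonic, 1 atm) above the reactant at its lowest located minimum at ωB97M-V/def2-TZVP//B3LYP-D3(BJ)/def2-SVP in the gas phase. Soft vibrations are a known worry in a harmonic entropy. The treatment after Grimme lets the entropy of each vibration lie between that of a harmonic oscillator and that of a free rotor, nearer to the rotor the softer the vibration, while zero-point energy and enthalpy stay harmonic. With it the result is a barrier of 33.2 kcal/mol in free energy (low modes after Grimme, 1 atm) above the reactant at its lowest located minimum at ωB97M-V/def2-TZVP//B3LYP-D3(BJ)/def2-SVP in the gas phase. Does the standard state matter for a step with a single reactant? The computed answer is a barrier of 33.4 kcal/mol in free energy (harmonic, 1 M) above the reactant at its lowest located minimum at ωB97M-V/def2-TZVP//B3LYP-D3(BJ)/def2-SVP in the gas phase.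

What do other levels make of the same geometries? Side by side, the barrier in electronic energy above the reactant at its lowest located minimum in the gas phase, always with the saddle point and the minima on both sides as optimised at B3LYP-D3(BJ)/def2-SVP, comes to 28.2 kcal/mol at B3LYP-D3(BJ)/def2-SVP, 34.4 kcal/mol at M06-2X/6-31G(d), 31.3 kcal/mol at PBE0-D3(BJ)/def2-SVP and 33.6 kcal/mol at ωB97M-V/def2-TZVP. Against the level of the geometry, set against B3LYP-D3(BJ)/def2-SVP, PBE0-D3(BJ)/def2-SVP//B3LYP-D3(BJ)/def2-SVP raises the barrier, counted from the reactant at its lowest located minimum, by 3.1 kcal/mol, both in electronic energy in the gas phase. Likewise, set against B3LYP-D3(BJ)/def2-SVP, M06-2X/6-31G(d)//B3LYP-D3(BJ)/def2-SVP raises the barrier, counted from the reactant at its lowest located minimum, by 6.3 kcal/mol, both in electronic energy in the gas phase.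

Which medium, finally? For the one solvent, going from the gas phase to the SMD (solvation model based on density) continuum model of toluene at B3LYP-D3(BJ)/def2-SVP, in electronic energy, moves the barrier, counted from the reactant at its lowest located minimum, by 0.9 kcal/mol, which counts as about the same. For the other, going from the gas phase to the SMD (solvation model based on density) continuum model of acetonitrile at B3LYP-D3(BJ)/def2-SVP, in electronic energy, lowers the barrier, counted from the reactant at its lowest located minimum, by 1.1 kcal/mol.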